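In `CO[C@@:8]12[CH:4]=[CH:9][C@@H:2]([C:11](=O)[O:10]1)[CH:1]=[C:3]2C(C)=O>>CO[c:8]1[cH:4][cH:9][cH:2][cH:1][c:3]1C(C)=O.O=[C:11]=[O:10]`, the bridgehead C8 of the reactant bears a methoxy group and the lactone oxygen O10, its neighbour C3 bears an acetyl group, and the other bridgehead, C2, bears a hydrogen and the lactone carbonyl carbon C11. The step drawn here, read from left to right, is a retro-Diels-Alder loss of carbon dioxide from the bicyclic adduct of a 2-pyrone and an alkyne. Three bridges of two atoms each join C8 and C2: C4 and C9, linked by a double bond; C3 and C1, linked by a double bond; and O10 and C11, the lactone bridge, where C11 also carries the carbonyl oxygen. Any two bridges with both bridgeheads make a six-membered ring. C4, C9 and C1 each carry a hydrogen. Two bonds break, C2-C11 and C8-O10, and the lactone bridge leaves as `O=[C:11]=[O:10]`, in which O10-C11 rises to a double bond. The other product is `CO[c:8]1[cH:4][cH:9][cH:2][cH:1][c:3]1C(C)=O`, with a new benzene ring made of the two carbon bridges and both bridgeheads: C8 now bears the methoxy group as its one substituent, with the acetyl group on the adjacent C3, and C2 is a ring carbon bearing a hydrogen. Counted from the reactant at its lowest located minimum: electronic energies, gas phase, geometries from B3LYP-D3(BJ)/def2-SVP throughout. This step's barrier reads 6.8 kcal/mol at B3LYP/def2-SVP and 6.6 kcal/mol at B3LYP-D3(BJ)/def2-SVP, a move by -0.2 kcal/mol. That move has a median of -0.4 kcal/mol in its class (357 steps computed alike) and runs from -0.7 kcal/mol to -0.1 kcal/mol in eight of ten: this step lies inside that span. For a next step of this class computed alike, add the class's median to its barrier at B3LYP/def2-SVP and allow 0.3 kcal/mol either way for the barrier at B3LYP-D3(BJ)/def2-SVP: the sum lay that near in eight of ten or more of the steps counted. If nothing is added, this step's barrier at B3LYP/def2-SVP is 0.2 kcal/mol off the one at B3LYP-D3(BJ)/def2-SVP; once the median is added the distance is 0.2 kcal/mol (the sum: 6.4 kcal/mol): within the allowance. The 357 steps counted include this step.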